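What does it cost to put a new carbon-carbon bond on this ring?

The step as drawn is `Fc1c(ccc(c1)F)Cn1nc(cc1C(Nc1n[c:8]([cH:4]s1)CN)=O)C(C)(C)C.[CH3:1]>>Fc1ccc(c(c1)F)Cn1c(C(=O)NC2=N[C:8]([C@H:4]([CH3:1])S2)CN)cc(C(C)(C)C)n1`.

The drawing shows an addition of a small carbon radical to a carbon of a five-membered aromatic ring.

Which atoms carry what? The ring holds five atoms: one sulfur, one nitrogen and three carbons. C4 carries one hydrogen and is bonded to the ring sulfur and to C8. C8 is bonded to the ring nitrogen and carries an aminomethyl group. The third ring carbon sits between the sulfur and the nitrogen and carries the amide nitrogen.

Which bonds change? C4-C1 forms, and the drawing shows no bond breaking. C8-C4 falls to a single bond. In the product, C4 bears both the methyl group and its hydrogen, and C8 bears the unpaired electron.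

How far apart are C4 and C1 in the transition state, and what has become of the ring bond there? The optimised structure shows C4-C1 of length 2.24 Å at the transition state, alongside C8-C4 measuring 1.38 Å in the transition state.

How does that ring bond look in the two neighbouring pictures? They show C8-C4 measuring 1.35 Å at the reactant end of the path and C8-C4 measuring 1.51 Å at the path's product end. The new bond appears in the product picture with C4-C1 of length 1.53 Å at the end of the path.

Now to the energies: barriers start from the separate molecules, as gas-phase free energy (low modes after Grimme, 298 K, 1 atm). OrbMol v2 (a neural network potential) gave both energies and geometries.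

How high does the barrier lie? The calculation gives the step an 18.1 kcal/mol barrier. The barrier is that of a single starting conformer.

And where does the step end? The two sides of the drawn reaction come out with a reaction energy of -14.5 kcal/mol, between the separated, relaxed molecules of both sides. The potential aims to copy ωB97M-V in def2-TZVPD. One shift fitted to DFT on like steps raised the energy of the separated reactants by four tenths of a kcal/mol.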